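The forecaster's first thought went to the drawing itself: `Cc1ccc([C:2](=[O:7])[CH2:6][SiH:9](C)C)cc1>>Cc1ccc([C:2]([O:7][SiH:9](C)C)=[CH2:6])cc1`. As drawn, from left to right, this step is a 1,3-shift of a silyl group from carbon to oxygen. On the left, Si9 is bonded to the methylene carbon C6, and C6 is joined to the carbonyl carbon C2. That carbon holds O7 by a double bond and also carries a para-methylphenyl ring. Silicon bears two methyl groups and one hydrogen. On the right, Si9 is bonded to O7, and C2 and C6 share a double bond. Si9-O7 forms and Si9-C6 breaks. C6-C2 rises to a double bond and C2-O7 drops to a single bond. The ring stays on C2, and no hydrogen moves.

The forecaster reasoned that the silyl group must travel through a ring arrangement, with Si9 bound to both C6 and O7 and with C2 closing the ring. It reasoned that silicon would cope with such a ring better than carbon, because it readily takes on an extra contact and its bonds are long. The forecaster expected the oxygen lone pair to attack silicon, with electron density flowing from the breaking silicon-carbon bond into the new double bond between C2 and C6. The hydrogen on silicon should leave that atom open and somewhat more electrophilic, which should help to hold the barrier down. The forecaster argued that the para-methylphenyl ring would steady both the ketone and the enol ether, and that it would leave the barrier almost untouched. The forecaster reasoned that the step should be strongly favourable, with a silicon-oxygen bond replacing a silicon-carbon bond and an enol ether replacing a ketone. The transition state should then sit near the middle of the path. The forecaster pictured the silicon-carbon bond stretched there and the silicon-oxygen bond well formed but still long. The forecaster concluded with one figure for the barrier and one for each of those two bonds.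

Here is how I read the result, from the height of the climb to the shape of the saddle. What follows is free energy (harmonic, 1 M) at ωB97M-V/def2-TZVP on geometries from B3LYP-D3(BJ)/def2-SVP in the gas phase wherever nothing else is named, with each barrier counted from the reactant at its lowest located minimum. How high is the climb from the ketone? The calculation gives a barrier in free energy (harmonic, 1 M) above the reactant at its lowest located minimum at ωB97M-V/def2-TZVP//B3LYP-D3(BJ)/def2-SVP in the gas phase that comes to 28.7 kcal/mol. The blind forecast of 31.0 kcal/mol for the barrier in free energy (harmonic, 1 M) above the reactant at its lowest located minimum at ωB97M-V/def2-TZVP//B3LYP-D3(BJ)/def2-SVP in the gas phase was 2.3 kcal/mol too high. The step as a whole comes with a -8.7 kcal/mol reaction energy in free energy (harmonic, 1 M) between the separate, relaxed molecules of the two sides at ωB97M-V/def2-TZVP//B3LYP-D3(BJ)/def2-SVP in the gas phase.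

Next I look at the distances around silicon, beginning with the bond that has to go. The starting structure has Si9-C6 measuring 1.91 Å at the reactant end of the path. The path then brings Si9-C6 measuring 2.28 Å at the transition state. The forecast of 2.30 Å for Si9-C6 was 0.02 Å too long, which counts as a hit. Now for the bond that silicon is making to oxygen. The optimised saddle structure has Si9-O7 measuring 1.95 Å. The forecast of 1.98 Å for Si9-O7 was 0.03 Å too long, which counts as a hit. The finished silyl enol ether has Si9-O7 measuring 1.69 Å at the product end of the path.

The bond orders are of Wiberg's kind, in the IAO basis and the charges are IAO charges, at B3LYP-D3(BJ)/def2-SVP. Where do the charges stand on the atoms around silicon? Si9 carries 0.97 e on Si9 at the reactant end of the path and then 1.06 e on Si9 at the transition state. Its old partner C6 has -0.57 e on C6 at the reactant end of the path and then -0.53 e on C6 at the transition state. Its new partner O7 has -0.44 e on O7 at the reactant end of the path and then -0.52 e on O7 at the transition state.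

What about the bonds themselves at the saddle? The two bonds to silicon show an Si9-O7 bond order of 0.43 and an Si9-C6 bond order of 0.39. The carbon frame and the carbonyl show a C6-C2 bond order of 1.34 and a C2-O7 bond order of 1.33. Along the path the bonds change in one stage. Si9-O7 has covered 56% of the way to its product bond order at the transition state, and Si9-C6 has covered 54% of the way to its product bond order. On average the two forming and breaking bonds stand at 55% of their change in bond order. The blind forecast that the transition state would be central holds: this is a central transition state.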